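What did the forecaster have in front of it, and what was withheld? It had the two drawn structures, `C/[C:5](=[N:4]\O)[C:1](=[O:6])[N:7](C)C` and `CC(=C=O)N(O)N(C)C`, and the list of bonds that change. It had no geometry of the saddle point and no energy of any kind.

What can anyone read off the drawing? The dimethylamino nitrogen N7 is bonded to the carbonyl carbon C1. C1 is bonded to C5, and C5 carries a methyl group and a double bond to N4, which bears the hydroxyl group. In the product N7 is attached to N4. The N7-C1 bond breaks and the N7-N4 bond forms. C1-C5 rises to a double bond and C5-N4 drops to a single bond. The reacting atoms N7, C1, C5 and N4 close a ring of four atoms at the transition state.

How did the forecaster get from there to its guesses? The forecaster reasoned that stretching the amide bond would cost the reactant its stabilisation. It thought that passing a saturated nitrogen across a ring of four atoms would be electronically unfavourable. The forecaster judged the new bond between two nitrogens with lone pairs to be weak, and it judged the ketene to be poorly stabilised next to the starting amide. The barrier was therefore expected to be very high. The forecaster concluded that the step would be strongly uphill, so the transition state should resemble the product. It pictured the amide bond as largely broken at that point, with the breaking distance stretched far beyond a bond. The forming distance was expected to be the shorter of the two, like a stretched single bond.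

What has to be known before any of this can be tested? The geometry of the saddle point comes before everything else. The calculation gives 1.82 Å for N7-N4 and 1.56 Å for N7-C1 at the transition state. For reference, it gives N7-C1 at 1.37 Å at the reactant end of the path and N7-N4 at 1.40 Å at the product end of the path.

How far has each bond changed? A convention is needed here: by bond order is meant the Wiberg bond order in the IAO basis, by charge the IAO charge, at B3LYP-D3(BJ)/def2-SVP. The calculation finds that N7-N4 has covered 59% of the way to its product bond order at the transition state, and that N7-C1 has covered 38% of the way to its product bond order. It also finds that on average the two forming and breaking bonds stand at 49% of their change in bond order. As for the shape of the route, the path has a single stage.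

How high is the climb? Another convention is needed: what follows is electronic energy at ωB97M-V/def2-TZVP on geometries from B3LYP-D3(BJ)/def2-SVP in the gas phase wherever nothing else is named, with each barrier counted from the minimum at the reactant end of the path. The calculation gives a barrier of 69.9 kcal/mol in electronic energy above the minimum at the reactant end of the path at ωB97M-V/def2-TZVP//B3LYP-D3(BJ)/def2-SVP in the gas phase. For the step as a whole it gives a reaction energy of 52.6 kcal/mol in electronic energy between the minima at the two ends of the path at ωB97M-V/def2-TZVP//B3LYP-D3(BJ)/def2-SVP in the gas phase.

Now the items one by one. On the forming bond: the blind forecast of 1.80 Å for N7-N4 at the transition state came out 0.02 Å too short, which counts as a hit. On the breaking bond: the forecast of 2.05 Å for N7-C1 came out 0.49 Å too long. On the place of the saddle point along the path: the blind forecast that the transition state would be late does not hold: the transition state is central. On the height: the blind forecast of 56.0 kcal/mol for the barrier in electronic energy above the minimum at the reactant end of the path at ωB97M-V/def2-TZVP//B3LYP-D3(BJ)/def2-SVP in the gas phase came out 13.9 kcal/mol too low.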